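`C[C:4](=[CH2:2])/[CH:8]=[CH:3]/Cl.CNC(=O)[CH:9]=[CH2:6]`

Let us start with the bonds. C2-C9 forms and C3-C6 forms; these are the two new single bonds between the diene `[CH2:2]=[C:4](C)/[CH:8]=[CH:3]/Cl` and the alkene `[CH2:6]=[CH:9]C(=O)NC`. Within the diene, C2-C4 drops to a single bond and C8-C3 drops to a single bond, while C4-C8 rises to a double bond. In the alkene, C9-C6 drops to a single bond. With labels the whole step is `C[C:4](=[CH2:2])/[CH:8]=[CH:3]/Cl.CNC(=O)[CH:9]=[CH2:6]>>CNC(=O)[C@@H:9]1[CH2:2][C:4](C)=[CH:8][C@@H:3](Cl)[CH2:6]1`. C4 bears the methyl group, C3 the chlorine, C9 the amide group, and the product `CNC(=O)[C@@H]1CC(C)=C[C@@H](Cl)C1` is a cyclohexene.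

At the saddle point the reacting atoms make a ring of six atoms, the diene is s-cis and the approach is exo. We found that saddle point, and the minima on both sides of it, at B3LYP-D3(BJ)/def2-SVP in the gas phase. The other levels on our board are single points on those same structures.

What do we want to know? How high is the barrier, and by how much does the number differ when the level is exchanged? Before any energy goes on the board, the convention: what follows is electronic energy at B3LYP-D3(BJ)/def2-SVP in the gas phase wherever nothing else is named, with each barrier counted from the separated molecules.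

We take the shifts one by one, beginning with the exchange of the basis set alone: in electronic energy in the gas phase, the change from B3LYP-D3(BJ)/def2-SVP to B3LYP-D3(BJ)/def2-TZVP//B3LYP-D3(BJ)/def2-SVP raises the barrier, counted from the separated molecules, by 4.2 kcal/mol. Next we keep the basis set of the geometry and exchange the functional: in electronic energy in the gas phase, the change from B3LYP-D3(BJ)/def2-SVP to PBE0-D3(BJ)/def2-SVP//B3LYP-D3(BJ)/def2-SVP lowers the barrier, counted from the separated molecules, by 1.9 kcal/mol. Then come the two range-separated levels. For one of them, in electronic energy in the gas phase, the change from B3LYP-D3(BJ)/def2-SVP to ωB97M-V/def2-TZVP//B3LYP-D3(BJ)/def2-SVP raises the barrier, counted from the separated molecules, by 6.8 kcal/mol. For the other, in electronic energy in the gas phase, the change from B3LYP-D3(BJ)/def2-SVP to ωB97X-D/6-311+G(d,p)//B3LYP-D3(BJ)/def2-SVP raises the barrier, counted from the separated molecules, by 6.5 kcal/mol.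

Now we write the barriers themselves beside the shifts, in the same order of levels: the barrier in electronic energy above the separated molecules in the gas phase, always with the saddle point and the minima on both sides as optimised at B3LYP-D3(BJ)/def2-SVP, comes to 11.5 kcal/mol at B3LYP-D3(BJ)/def2-SVP, 15.7 kcal/mol at B3LYP-D3(BJ)/def2-TZVP, 9.6 kcal/mol at PBE0-D3(BJ)/def2-SVP, 18.3 kcal/mol at ωB97M-V/def2-TZVP and 18.0 kcal/mol at ωB97X-D/6-311+G(d,p).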